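Notes to self. The reactant as drawn: `CO[C:1]1=[CH:7][CH2:9]N(C(C)=O)[CH2:3]1`. C1 carries the methoxy group and is double-bonded to C7. C3 is the methylene next to C1, C9 is the methylene next to C7, and both sit on the nitrogen, which carries the acetyl group. The whole step: `CO[C:1]1=[CH:7][CH2:9]N(C(C)=O)[CH2:3]1>>CO[c:1]1[cH:7][cH:9]n(C(C)=O)[cH:3]1.[H][H]`. The step drawn here, read from left to right, is a loss of dihydrogen from a five-membered ring (a 1,4-elimination across the ring). H9-H3 forms, and H9-C9 and C3-H3 break. In the ring, C1-C3 and C9-C7 rise to double bonds and C7-C1 drops to a single bond.

What would one expect from the drawing alone? The forecaster pictured a cyclic transition state with H9-C9 and C3-H3 both stretched and H9-H3 only partly formed. It reasoned that both bonds would have to weaken at once. It expected the payback from the new ring to arrive only late along the path. The forecaster thought the acetyl group should leave the nature of the barrier alone. For the overall energy, the forecaster reasoned that the new ring would have to pay for two lost bonds against one new one. It expected the acetyl group on nitrogen to shrink what the ring gains. It concluded that the products should lie above the reactant.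

Energies are given in electronic energy at ωB97M-V/def2-TZVP//B3LYP-D3(BJ)/def2-SVP in the gas phase, unless something else is named, and a barrier is counted from the reactant at its lowest located minimum. For the climb to the saddle point, the calculation gives a 63.6 kcal/mol barrier in electronic energy above the reactant at its lowest located minimum at ωB97M-V/def2-TZVP//B3LYP-D3(BJ)/def2-SVP in the gas phase. The blind forecast of 49.0 kcal/mol for the barrier in electronic energy above the reactant at its lowest located minimum at ωB97M-V/def2-TZVP//B3LYP-D3(BJ)/def2-SVP in the gas phase lies 14.6 kcal/mol under the calculated value.

Now the kinds of energy, one at a time. Zero-point energy is the vibrational energy a molecule keeps even in its lowest vibrational state. The first stop is a 58.5 kcal/mol barrier in electronic energy with zero-point energy above the reactant at its lowest located minimum at ωB97M-V/def2-TZVP//B3LYP-D3(BJ)/def2-SVP in the gas phase. Enthalpy comes next, with a 58.1 kcal/mol barrier in enthalpy above the reactant at its lowest located minimum at ωB97M-V/def2-TZVP//B3LYP-D3(BJ)/def2-SVP in the gas phase. The free energy stands at a 59.0 kcal/mol barrier in free energy (harmonic, 1 atm) above the reactant at its lowest located minimum at ωB97M-V/def2-TZVP//B3LYP-D3(BJ)/def2-SVP in the gas phase. Going from electronic energy to free energy (harmonic, 1 atm) at B3LYP-D3(BJ)/def2-SVP in the gas phase lowers the barrier, counted from the reactant at its lowest located minimum, by 4.6 kcal/mol. Switching the standard state brings a 59.0 kcal/mol barrier in free energy (harmonic, 1 M) above the reactant at its lowest located minimum at ωB97M-V/def2-TZVP//B3LYP-D3(BJ)/def2-SVP in the gas phase. The low modes get their own treatment in a 58.9 kcal/mol barrier in free energy (low modes after Grimme, 1 atm) above the reactant at its lowest located minimum at ωB97M-V/def2-TZVP//B3LYP-D3(BJ)/def2-SVP in the gas phase. The standard state comes up once more, with a 58.9 kcal/mol barrier in free energy (low modes after Grimme, 1 M) above the reactant at its lowest located minimum at ωB97M-V/def2-TZVP//B3LYP-D3(BJ)/def2-SVP in the gas phase.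

Where does the count start? Everything so far starts at the reactant's lowest minimum. The minimum at the reactant end of the path is a zero of its own, and from there the calculation has a 63.4 kcal/mol barrier in electronic energy above the minimum at the reactant end of the path at ωB97M-V/def2-TZVP//B3LYP-D3(BJ)/def2-SVP in the gas phase.

Last, where the step leads. The path closes with a reaction energy in electronic energy between the minima at the two ends of the path at ωB97M-V/def2-TZVP//B3LYP-D3(BJ)/def2-SVP in the gas phase that comes to 21.5 kcal/mol. The two sides show a reaction energy in electronic energy between the separate, relaxed molecules of the two sides at ωB97M-V/def2-TZVP//B3LYP-D3(BJ)/def2-SVP in the gas phase that comes to 21.4 kcal/mol. The same two ends also carry a reaction energy in electronic energy between the minima at the two ends of the path at B3LYP-D3(BJ)/def2-SVP in the gas phase that comes to 19.7 kcal/mol. The blind forecast of 4.0 kcal/mol for the reaction energy in electronic energy between the separate, relaxed molecules of the two sides at ωB97M-V/def2-TZVP//B3LYP-D3(BJ)/def2-SVP in the gas phase lies 17.4 kcal/mol under the calculated value.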